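`[Pd+:3]([c:6]1n(nc(c1C(=O)Oc1ncn(-c2ccccc2)n1)C)-c1ccc(C)cc1)(<-[OH:5][B-:2](O)(O)[c:4]1sccc1)<-[P:1](C(C)(C)C)(C(C)(C)C)C>>[Pd:3]([c:6]1n(nc(c1C(=O)Oc1ncn(-c2ccccc2)n1)C)-c1ccc(cc1)C)(<-[P:1](C(C)(C)C)(C(C)(C)C)C)([c:4]1sccc1)<-[OH:5][B:2](O)O`

Take the thiophene end first, the group on the move. Its carbon C4, next to the sulfur, sits on B2, which also holds two hydroxyl groups and O5, and O5 gives its electrons to Pd3. The metal also holds C6 of a pyrazole ring, which has a tolyl group on the adjacent nitrogen and, on the carbon at the other side, an ester running out to a phenyl triazole. Pd3 carries di-tert-butylmethylphosphine through P1. The drawing leaves it out, but C4 bridges B2 and Pd3 from the start. What happens here is a transmetalation from a bound boronate. Pd3-C4 forms and C4-B2 breaks. The origin of both geometries and energies is a neural network potential named OrbMol v2.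

The forecaster, with only the drawing, read the start as a zwitterion, positive at Pd3 and negative at B2, tied together through O5. With the ring of Pd3, O5, B2 and C4 already in place, little reorganisation seemed necessary, leaving C4 to slide from boron onto palladium while boron went from tetrahedral to trigonal. An electron-rich thienyl carbon facing a cationic metal, made keener by the pyrazolyl ring and its ester, pointed the forecaster to a low barrier and an early saddle point, with the tert-butyl groups only mildly crowding the square plane. At the saddle point the forecaster pictured C4 shared between both centres, its bond to boron stretched and its bond to palladium still longer than in the product. The product was judged neutral at both centres, with the charge separation gone, a strong bond from metal to carbon made, and boric acid held weakly through O5. Placing the thienyl group opposite the phosphine carried some cost, the forecaster reasoned, yet the step still looked clearly downhill.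

Now the calculation. Counting starts at the starting minimum, in gas-phase electronic energy. It gives a 7.1 kcal/mol barrier. A single initial conformer lies behind the barrier. On the barrier the forecaster offered 8.0 kcal/mol, which is 0.9 kcal/mol too high. The step ends 4.5 kcal/mol below its start, which leaves a return barrier of 11.6 kcal/mol. The forecast of -18.0 kcal/mol for the end minus the start lay 13.5 kcal/mol too low. The potential was fitted to ωB97M-V with def2-TZVPD.

Now the bonds. Pd3-C4 is 2.36 Å in the starting form, 2.17 Å at the top of the barrier and 2.05 Å in the final form. The guess for the forming bond at the saddle point, 2.22 Å, lay 0.05 Å too long. In the starting form C4-B2 is 1.66 Å, at the top of the barrier 1.98 Å. On the breaking bond at the saddle point the forecaster offered 1.85 Å, which is 0.13 Å too short. B2-O5 passes from 1.53 Å in the starting form to 1.46 Å at the top of the barrier and to 1.39 Å in the final form. At the top of the barrier the total of the angles between the oxygens at B2 comes to 342°; it is 331° in the starting form and 360° in the final form. Pd3-C6 is 1.98 Å in the starting form, 1.97 Å at the top of the barrier and 1.97 Å in the final form. Pd3-O5 is 2.12 Å in the starting form and 2.14 Å at the top of the barrier. At the top of the barrier the four atoms on Pd3 pair off, C4 across from P1 and O5 across from C6. The angle P1-Pd3-C4 is 171° at the top of the barrier and 171° in the final form. No further arrangement of the groups round palladium was computed.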